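Let us start with what stands on the board. In `CC[OH:1]` the oxygen O1 carries an ethyl group on one side and the hydrogen H1 on the other. Its partner `[N:5]#[N:2]` is nothing but N5 and N2, joined by a triple bond, with no group on either atom. The product is `[H]/[N:2]=[N:5]\[O:1]CC`: the ethyl group still sits on O1, O1 is now bonded to N5, and H1 has moved over to N2.

We can read the bookkeeping straight off the drawing. O1-N5 forms and N2-H1 forms, while O1-H1 breaks. Between the two nitrogen atoms a triple bond is drawn on the left of the arrow and a double bond on the right. At the saddle point the reacting atoms O1, N5, N2 and H1 form a ring of four atoms.

Now we need an energy, and with it a convention: the level is B3LYP-D3(BJ)/def2-SVP in the gas phase and the energies are given in electronic energy, unless something else is named; a barrier is counted from the separated molecules. The saddle point and the minima on both sides were optimised at this level, and every other level is a single point on those geometries.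

How far does the barrier of this one step differ from level to level? We take the shifts before the barriers themselves. For the level of the same name without the added term, in electronic energy in the gas phase, the change from B3LYP-D3(BJ)/def2-SVP to B3LYP/def2-SVP//B3LYP-D3(BJ)/def2-SVP raises the barrier, counted from the separated molecules, by 1.8 kcal/mol. For the third level, in electronic energy in the gas phase, the change from B3LYP-D3(BJ)/def2-SVP to M06-2X/def2-TZVP//B3LYP-D3(BJ)/def2-SVP raises the barrier, counted from the separated molecules, by 15.4 kcal/mol.

How high, then, is the climb at each of the three levels? As for the barriers themselves, on the geometries optimised at B3LYP-D3(BJ)/def2-SVP, the saddle point's and those of the minima on both sides, the barrier in electronic energy above the separated molecules in the gas phase comes to 82.9 kcal/mol at B3LYP-D3(BJ)/def2-SVP, 84.7 kcal/mol at B3LYP/def2-SVP and 98.3 kcal/mol at M06-2X/def2-TZVP.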